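Bonds to make and break in `CCC[NH2+:7][BH3-:5].C1CC1[CH:4]=[O:9]>>CCC[NH:7][BH2:5].C1CC1[CH2:4][OH:9]`: H7-O9 and H5-C4 form, H7-N7 and B5-H5 break. As drawn, from left to right, this step is a transfer of two hydrogens from an amine borane to a carbonyl group.

Left side first. In `CCC[NH2+:7][BH3-:5]`, N7 carries the propyl chain, H7 and one further hydrogen, and B5 carries H5 and two further hydrogens. As drawn, the formal plus charge stands on N7 and the formal minus charge on B5. The carbonyl partner `[O:9]=[CH:4]C1CC1` has a three-membered carbon ring. C4 stands on that ring and is double-bonded to O9.

Now the right side. In `C1CC1[CH2:4][OH:9]`, the former H5 is bonded to C4 and the former H7 to O9, so C4-O9 drops to a single bond. The other product, `CCC[NH:7][BH2:5]`, carries no formal charges. Both moving hydrogens leave the amine borane and both end up on the carbonyl partner: H7 travels from N7 to O9, and H5 travels from B5 to C4.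

Energies and bond orders come next, and a convention goes down here for later reading: energies are given in electronic energy at B3LYP-D3(BJ)/def2-SVP in the gas phase and a barrier is counted from the complex of the two partners, unless something else is named. Bond orders are Wiberg bond orders in the IAO basis.

Watching H7 and H5 on the climb, the point at 4% of the stretch of the path in which the bonds change has an electronic energy at B3LYP-D3(BJ)/def2-SVP in the gas phase of 6.7 kcal/mol above the complex of the two partners, with 1.68 Å for H7-O9 (bond order 0.10), 1.95 Å for H5-C4 (0.08), 1.04 Å for H7-N7 (0.79), 1.23 Å for B5-H5 (0.88).

Where does the transition state lie? The transition state lies at 40% of the stretch of the path in which the bonds change. Does it count as early or late? Judged by how far the bond changes have come, the transition state is early. How high does it stand? The calculation finds a barrier of 13.0 kcal/mol in electronic energy above the complex of the two partners at B3LYP-D3(BJ)/def2-SVP in the gas phase. Right beside it goes a barrier of 16.8 kcal/mol in electronic energy above the complex of the two partners at ωB97M-V/def2-TZVP//B3LYP-D3(BJ)/def2-SVP in the gas phase.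

Next, the hydrogen H7: do H7-O9 and H7-N7 change one after the other, or together? Along the path H7-O9 and H7-N7 change together. Along the path the bonds change in one stage. Tracking H7, H7-O9 has made half of its change by 45% of the stretch of the path in which the bonds change, and H7-N7 has made half of its change by 45% of that stretch. Tracking H5, H5-C4 has made half of its change by 40% of that stretch, and B5-H5 has made half of its change by 40% of that stretch.

Which of the two new bonds, H5-C4 or H7-O9, has come further at the transition state? At the transition state, H7-O9 is less advanced than H5-C4. And which of the two breaking bonds, H7-N7 or B5-H5, has come further there? At the transition state, H7-N7 is less advanced than B5-H5.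

Then, for H7 and H5 once more, the point at 98% of the stretch of the path in which the bonds change has an electronic energy at B3LYP-D3(BJ)/def2-SVP in the gas phase of 6.1 kcal/mol below the complex of the two partners, with 0.97 Å for H7-O9 (bond order 0.80), 1.11 Å for H5-C4 (0.90), 1.90 Å for H7-N7 (0.07), 2.05 Å for B5-H5 (0.05). The point at 98% of that stretch is not the path's end: its energy stands 4.8 kcal/mol above the minimum at the product end of the path. The step has a -10.9 kcal/mol reaction energy in electronic energy between the minima at the two ends of the path at B3LYP-D3(BJ)/def2-SVP in the gas phase.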